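Read the drawing with the groups on the reacting atoms in view: `C/C(=[C-:3]\N)[N@H+:1](N)[CH:8](C)C>>C/C(=[C:3](\N)[CH:8](C)C)[NH:1]N`. A class here gathers steps in which the same bonds change; in this step a carbon-carbon bond forms and a carbon-nitrogen bond breaks; its fellow members are steps that start from one molecule, from a public data set, recomputed here. For the class it counts which bonds change and which of them share an atom, nothing else in the molecule; no member has more than 10 non-hydrogen atoms.

N1 carries a formal positive charge and has four neighbours: a hydrogen, an amino group, the isopropyl carbon C8 and an unlabelled alkene carbon. That alkene carbon bears a methyl group and is double-bonded to C3. C3 carries a formal negative charge, bears an amino group and has no hydrogen. The two charges cancel, and the reactant is neutral overall. C8 is a secondary carbon, with a hydrogen and two methyl groups beside its bond to N1. N1 and C3 are not bonded to each other: the alkene carbon stands between them. The drawing therefore has a three-atom chain of N1, the alkene carbon and C3, with C8 attached at the nitrogen end and the negative charge at the carbon end. Both sides of the arrow show one molecule, made up of the same atoms. Two bonds change in this step: C8-C3 forms and C8-N1 breaks. In the product, both formal charges are gone, C3 bears the isopropyl group beside its amino group, and N1 is a neutral nitrogen bearing a hydrogen, an amino group and the alkene carbon.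

In this class one molecule passes through the saddle point; level, geometries and harmonic frequencies: B3LYP-D3(BJ)/def2-SVP; an ideal gas, 298.15 K, 1 atm; barriers count from the minimum at the reactant end of the path. A free energy of activation holds more than the electronic barrier: the changes in zero-point energy and thermal enthalpy, and the entropy change times minus the temperature. A correction of -2.8 kcal/mol leads from this step's barrier of 37.6 kcal/mol in electronic energy to 34.8 kcal/mol in free energy. -0.5 kcal/mol is the entropy term by itself: translation and nearly all rotation of the single molecule carry through to the saddle point unchanged. Over 135 counted steps of the class: a median correction of -1.6 kcal/mol, -3.1 kcal/mol to -0.2 kcal/mol for four in five; this step's correction lies inside that range. A margin of 1.5 kcal/mol around the electronic barrier less 1.6 kcal/mol took in at least four in five of these steps: keep it for a further step. Here: 37.6 kcal/mol less 1.6 kcal/mol leaves 36.0 kcal/mol, against 34.8 kcal/mol computed: 1.2 kcal/mol apart, inside the margin.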